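`Cl[C:2](=[CH2:3])[CH:1]=[O:4].C[C:5]1=[CH:6]C1`

Study note: chlorine sits on C2, right next to the aldehyde carbon C1, a methyl group sits on C5, C6 carries one hydrogen, and C3 is a methylene end: `Cl[C:2](=[CH2:3])[CH:1]=[O:4].C[C:5]1=[CH:6]C1>>C[C@:5]12C[C@H:6]1[O:4][CH:1]=[C:2](Cl)[CH2:3]2`. As drawn, from left to right, this step is a hetero-Diels-Alder reaction of a heterodiene with an alkene. The left molecule is an unsaturated aldehyde: O4 is double-bonded to C1, C2 is double-bonded to C3, and a single bond C2-C1 links the two double bonds. The right molecule is a cyclopropene: C5 and C6 share the ring double bond, and a ring methylene closes the three-membered ring. The product side is one bicyclic molecule, with a six-membered ring of C1, C2, C3, C5, C6 and O4 fused at C5-C6 to the three-membered ring. Two bonds are new there: C3-C5 and O4-C6. C3-C2, C1-O4 and C5-C6 each drop to a single bond, and C2-C1 rises to a double bond. Each reaction energy is taken between the separate, relaxed molecules of the two sides; both levels are run on one set of geometries, from B3LYP-D3(BJ)/def2-SVP; all energies are electronic energies in the gas phase. This step's reaction energy reads -54.5 kcal/mol at B3LYP-D3(BJ)/def2-SVP and -48.1 kcal/mol at B3LYP-D3(BJ)/def2-TZVP: the reaction energy shifts by +6.4 kcal/mol. Over 174 counted steps of this class, the shift has its median at +7.1 kcal/mol; +6.6 kcal/mol to +7.9 kcal/mol holds eight of ten; this step, not one of those counted, lies under that span. With a further step of this class in hand, add 7.1 kcal/mol to its reaction energy at B3LYP-D3(BJ)/def2-SVP to estimate the one at B3LYP-D3(BJ)/def2-TZVP, allowing 0.8 kcal/mol, that span's farthest reach from its median; such a margin covers the move from one level to the other and says nothing of the error left at the second. This step by the rule: -54.5 kcal/mol plus 7.1 kcal/mol comes to -47.4 kcal/mol, against -48.1 kcal/mol at B3LYP-D3(BJ)/def2-TZVP; the difference, 0.7 kcal/mol, is inside the margin; a step beyond the span's end nearer the median can still lie inside the margin, which is the span's longer side.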